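Notes to self on `N/[C:4](C[C:8](O)=[O:5])=[CH:3]\O>>N[C@:4]12C[C@@:8]1(O)[O:5][C@@H:3]2O`. Start from the drawing of the reactant `N/[C:4](=[CH:3]\O)C[C:8](=[O:5])O`. C4 carries the amino group and a double bond to C3, and C3 carries a hydroxyl group and one hydrogen. A single methylene group links C4 to C8. C8 is the carbon of the carboxylic acid group: it holds a hydroxyl group and the carbonyl oxygen O5.

In the product `N[C@:4]12C[C@@:8]1(O)[O:5][C@@H:3]2O` two bonds are new. C8-C4 forms, and with the methylene bridge that closes a three-membered carbon ring. C3-O5 forms, and this gives a four-membered ring with one oxygen, sharing the C8-C4 edge with the small carbon ring. C4-C3 drops to a single bond. C8-O5 drops to a single bond. At the saddle point the reacting atoms C4, C3, O5 and C8 form a ring of four atoms.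

Bookkeeping before any energy: the saddle point and the minima on both sides were optimised at B3LYP-D3(BJ)/def2-SVP, and every other level is a single point on those geometries. Convention for these notes: unless something else is named, an energy here is an electronic energy at B3LYP-D3(BJ)/def2-SVP in the gas phase, and a barrier is counted from the minimum at the reactant end of the path.

How high is the climb into this bicyclic product, and where does the product end sit? The calculation gives a barrier of 69.3 kcal/mol in electronic energy above the minimum at the reactant end of the path at B3LYP-D3(BJ)/def2-SVP in the gas phase. For the far end of the path it gives a reaction energy of 51.3 kcal/mol in electronic energy between the minima at the two ends of the path at B3LYP-D3(BJ)/def2-SVP in the gas phase.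

How much does the barrier move once the level changes? Take the same functional and basis set with the dispersion term left off: the calculation gives a barrier of 69.8 kcal/mol in electronic energy above the minimum at the reactant end of the path at B3LYP/def2-SVP//B3LYP-D3(BJ)/def2-SVP in the gas phase. As for the shift, going from B3LYP-D3(BJ)/def2-SVP to B3LYP/def2-SVP//B3LYP-D3(BJ)/def2-SVP, in electronic energy in the gas phase, moves the barrier, counted from the minimum at the reactant end of the path, by 0.5 kcal/mol, which counts as about the same. The reaction energy there is a reaction energy of 51.4 kcal/mol in electronic energy between the minima at the two ends of the path at B3LYP/def2-SVP//B3LYP-D3(BJ)/def2-SVP in the gas phase.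

Next the two levels with the other basis set. One of them gives a barrier of 69.0 kcal/mol in electronic energy above the minimum at the reactant end of the path at M06-2X/def2-TZVP//B3LYP-D3(BJ)/def2-SVP in the gas phase, along with a reaction energy of 45.7 kcal/mol in electronic energy between the minima at the two ends of the path at M06-2X/def2-TZVP//B3LYP-D3(BJ)/def2-SVP in the gas phase. Against the geometry's own level, going from B3LYP-D3(BJ)/def2-SVP to M06-2X/def2-TZVP//B3LYP-D3(BJ)/def2-SVP, in electronic energy in the gas phase, moves the barrier, counted from the minimum at the reactant end of the path, by 0.3 kcal/mol, which counts as about the same.

The remaining level gives a barrier of 68.2 kcal/mol in electronic energy above the minimum at the reactant end of the path at ωB97M-V/def2-TZVP//B3LYP-D3(BJ)/def2-SVP in the gas phase, along with a reaction energy of 46.6 kcal/mol in electronic energy between the minima at the two ends of the path at ωB97M-V/def2-TZVP//B3LYP-D3(BJ)/def2-SVP in the gas phase. For the shift, going from B3LYP-D3(BJ)/def2-SVP to ωB97M-V/def2-TZVP//B3LYP-D3(BJ)/def2-SVP, in electronic energy in the gas phase, lowers the barrier, counted from the minimum at the reactant end of the path, by 1.1 kcal/mol.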